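As drawn, the diene `[CH2:8]=[CH:2]/[CH:1]=[CH:9]/C(F)(F)F` carries a trifluoromethyl group on C9 and nothing but hydrogen on its other terminus, C8. The alkene `CO/[CH:4]=[CH:6]/[N+](=O)[O-]` carries a methoxy group on C4 and a nitro group on C6. In the product `CO[C@H:4]1[C@H:6]([N+](=O)[O-])[CH2:8][CH:2]=[CH:1][C@@H:9]1C(F)(F)F` C8 is joined to C6 and C9 to C4, so a cyclohexene results in which the trifluoromethyl, methoxy and nitro groups stand on three neighbouring ring carbons. The saddle point is endo, and its reacting atoms form a ring of six.

The forecaster reasoned that the two partners are poorly paired electronically. It thought that the nitro group would speed the addition, but that the methoxy group on the same double bond would partly cancel this. The trifluoromethyl group was expected to drain density from the diene, and the substituents near the new bonds should, in the forecaster's view, add to the cost. For the reaction energy the forecaster argued that the exchange of two pi bonds for two sigma bonds should release much energy, and that lost conjugation and the three adjacent groups would take some of it back.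

A convention is needed here: barriers are counted from the separated molecules; unless something else is named they are given in electronic energy, in the gas phase, at ωB97M-V/def2-TZVP//B3LYP-D3(BJ)/def2-SVP. The calculation gives a 23.9 kcal/mol barrier in electronic energy above the separated molecules at ωB97M-V/def2-TZVP//B3LYP-D3(BJ)/def2-SVP in the gas phase. On this height, the blind forecast of 23.5 kcal/mol for the barrier in electronic energy above the separated molecules at ωB97M-V/def2-TZVP//B3LYP-D3(BJ)/def2-SVP in the gas phase lies 0.4 kcal/mol under the calculated value and counts as a hit. The blind forecast of -29.0 kcal/mol for the reaction energy in electronic energy between the separate, relaxed molecules of the two sides at ωB97M-V/def2-TZVP//B3LYP-D3(BJ)/def2-SVP in the gas phase lies 16.0 kcal/mol over the calculated value.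

The kind of energy comes next. With the vibrational ground state included, going from electronic energy to electronic energy with zero-point energy at B3LYP-D3(BJ)/def2-SVP in the gas phase raises the barrier, counted from the separated molecules, by 1.3 kcal/mol. One step on, going from electronic energy to enthalpy at B3LYP-D3(BJ)/def2-SVP in the gas phase moves the barrier, counted from the separated molecules, by 0.6 kcal/mol, which counts as about the same. For the free energy, going from electronic energy to free energy (harmonic, 1 atm) at B3LYP-D3(BJ)/def2-SVP in the gas phase raises the barrier, counted from the separated molecules, by 15.0 kcal/mol. With the low modes treated separately the same saddle point shows a 39.8 kcal/mol barrier in free energy (low modes after Grimme, 1 atm) above the separated molecules at ωB97M-V/def2-TZVP//B3LYP-D3(BJ)/def2-SVP in the gas phase. The standard state of a free energy fixes the concentration or pressure to which every species is referred, and for dissolved species the usual choice is one mole per litre. In that state one finds a 37.9 kcal/mol barrier in free energy (low modes after Grimme, 1 M) above the separated molecules at ωB97M-V/def2-TZVP//B3LYP-D3(BJ)/def2-SVP in the gas phase.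

What remains is the starting point of the count. Taken from the other zero, the saddle point stands as a 28.0 kcal/mol barrier in electronic energy above the complex of the two partners at ωB97M-V/def2-TZVP//B3LYP-D3(BJ)/def2-SVP in the gas phase. At the level of the geometries, counted from the complex of the two partners the barrier in electronic energy at B3LYP-D3(BJ)/def2-SVP in the gas phase is 7.6 kcal/mol higher than counted from the separated molecules. Keep basis-set superposition in mind: with a double-zeta basis, partners that sit close use each other's basis functions, so the complex and the saddle point both come out a few kcal/mol too low relative to the separated molecules.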